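Which bonds change in the step `COC(=O)[C:6](C#N)=[N+:9]=[N-:3].CC[C:2](C)=[S:8]>>CC[C@:2]1(C)[N:3]=[N:9][C@@:6](C#N)(C(=O)OC)[S:8]1`, and how high is its barrier? In the diazo compound `COC(=O)[C:6](C#N)=[N+:9]=[N-:3]` the reacting carbon C6 carries an ester group and a cyano group and is double-bonded to N9, which bears the formal positive charge; N9 is double-bonded to the terminal N3, which bears the formal negative charge. In the partner `CC[C:2](C)=[S:8]` the reacting carbon C2 carries a methyl group and an ethyl group and is double-bonded to S8. The step drawn here, read from left to right, is a 1,3-dipolar cycloaddition of a diazo compound to a thiocarbonyl group. Two bonds form: C6-S8 joins the diazo carbon to the sulfur, and N3-C2 joins the terminal nitrogen to the thiocarbonyl carbon. C6-N9 drops to a single bond, and S8-C2 drops to a single bond. The product `CC[C@:2]1(C)[N:3]=[N:9][C@@:6](C#N)(C(=O)OC)[S:8]1` carries no formal charges and has a new ring, in which S8 links C2 and C6 on one side and the pair N3 and N9 links them on the other. C2 now bears S8, N3, the methyl group and the ethyl group; C6 bears S8, N9, the ester group and the cyano group, and each is a stereocentre as drawn. Both barriers count from the separated molecules, at B3LYP-D3(BJ)/def2-SVP, with geometries and harmonic frequencies of that level, as ideal gases at 298.15 K and 1 atm each; in this class two molecules meet at the saddle point. To reach a free energy of activation the electronic barrier is corrected for zero-point energy, for thermal enthalpy and, through minus the temperature times its change, for entropy. This step has an electronic barrier of 7.8 kcal/mol; in free energy it stands at 22.3 kcal/mol: a correction of +14.5 kcal/mol. At the saddle point the two partners travel and tumble as one body; the free motion that is lost shows in the entropy term, +14.1 kcal/mol by itself. 44 of this class's steps give a median correction of +14.4 kcal/mol; their middle four fifths span +13.7 kcal/mol to +14.9 kcal/mol; the step told here lies inside that range. Adding 14.4 kcal/mol to the electronic barrier of each of these steps gave the one in free energy to within 0.7 kcal/mol in at least four cases in five: the margin to keep. On this step the rule predicts 22.2 kcal/mol, the calculation finds 22.3 kcal/mol, 0.1 kcal/mol away, inside the margin.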